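Which groups sit on the reacting atoms, and which of them stay the same? In the ylide `C=C/[CH:4]=[N+:1](/[CH2-:2])C`, which all four members share, N1 bears a methyl group and is bonded to the methylene end C2 and to C4, and C4 bears a vinyl group. In the alkyne `C[C:6]#[C:9]C(F)F`, C6 bears a methyl group and C9 bears a difluoromethyl group. The full step for this member, as drawn, is `C=C/[CH:4]=[N+:1](\C)[CH2-:2].C[C:6]#[C:9]C(F)F>>C=C[C@H:4]1[N:1](C)[CH2:2][C:9](C(F)F)=[C:6]1C`. Two bonds must form, C4-C6 and C2-C9, while C4-N1 drops to a single bond and C6-C9 drops from a triple to a double bond. At the transition state the reacting atoms form a ring of five atoms.

The group on C9 is the one thing that varies. Two partners put a saturated carbon on C9: the difluoromethyl one, and the cyanomethyl one, `C[C:6]#[C:9]CC#N`, whose methylene carries a cyano group. Two put a ring carbon of a five-membered ring on C9: the 3-furyl one, `CC#Cc1ccoc1`, and the oxazol-2-yl one, `CC#Cc1ncco1`, whose attached carbon stands between the ring nitrogen and the ring oxygen.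

What should this change do to the barrier? The forecaster reasoned that the barrier would fall as the alkyne became poorer in electrons. The forecaster expected that the oxazol-2-yl ring would give the lowest barrier, since it should both conjugate with the triple bond and spread charge at C9. The difluoromethyl group should come second, since its two fluorines were thought to pull strongly through the bonds. The 3-furyl group should come third, since it was thought to push density into the alkyne. The cyanomethyl group would have the highest barrier, since its methylene should block conjugation and dilute the pull of the cyano group.

That is a ranking of four, and a ranking needs a common measure. The measure has to be fixed before any comparison: unless something else is named, an energy here is an electronic energy at ωB97M-V/def2-TZVP on geometries from B3LYP-D3(BJ)/def2-SVP in the gas phase and a barrier is counted from the complex of the two partners. How high, then, is each climb? The blind forecast that the barriers would rise in the order the oxazol-2-yl member, the difluoromethyl member, the 3-furyl member and the cyanomethyl member does not hold: in rising order of the barrier in electronic energy above the complex of the two partners at ωB97M-V/def2-TZVP//B3LYP-D3(BJ)/def2-SVP in the gas phase: the difluoromethyl member, 4.9 kcal/mol; the oxazol-2-yl member, 6.6 kcal/mol, and the cyanomethyl member, 7.1 kcal/mol, about the same; the 3-furyl member, 8.9 kcal/mol. The four barriers cover a range of 4.0 kcal/mol between the lowest and the highest value of the barrier in electronic energy above the complex of the two partners at ωB97M-V/def2-TZVP//B3LYP-D3(BJ)/def2-SVP in the gas phase in the series.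

A barrier is one quantity among several, and the next to ask about is the energy of the whole step. In rising order of the reaction energy in electronic energy between the minima at the two ends of the path at ωB97M-V/def2-TZVP//B3LYP-D3(BJ)/def2-SVP in the gas phase: the oxazol-2-yl member, -77.2 kcal/mol; the difluoromethyl member, -76.1 kcal/mol, and the cyanomethyl member, -75.1 kcal/mol, about the same; the 3-furyl member, -73.6 kcal/mol.

What of the structure at the top of the climb? Any talk of how far a bond has come needs a scale: by bond order is meant the Wiberg bond order in the IAO basis, at B3LYP-D3(BJ)/def2-SVP. The transition state is early in all four members. How long is C2-C9 there, the contact that reaches the carbon bearing the group? The pair with a saturated carbon on C9 has a C2-C9 distance of 2.39 Å at the transition state of the difluoromethyl member and a C2-C9 distance of 2.34 Å at the transition state of the cyanomethyl member. The pair with a ring on C9 has a C2-C9 distance of 2.37 Å at the transition state of the 3-furyl member and a C2-C9 distance of 2.40 Å at the transition state of the oxazol-2-yl member.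

How evenly do the two forming bonds change? The saturated pair shows a synchronicity of 0.86 at the transition state of the difluoromethyl member and a synchronicity of 0.82 at the transition state of the cyanomethyl member. The ring pair shows a synchronicity of 0.90 at the transition state of the 3-furyl member and a synchronicity of 0.99 at the transition state of the oxazol-2-yl member.

A single index can hide the separate bonds, so what has each bond done? On average the two forming bonds stand at 18% of their change in bond order at the transition state of the difluoromethyl member, and on average the two forming bonds stand at 20% of their change in bond order at the transition state of the cyanomethyl member. On average the two forming bonds stand at 21% of their change in bond order at the transition state of the 3-furyl member, and on average the two forming bonds stand at 21% of their change in bond order at the transition state of the oxazol-2-yl member. Bond by bond, C4-C6 has made 15% of its change in bond order at the transition state of the difluoromethyl member, and C2-C9 has made 21% of its change in bond order. Then, C4-C6 has made 17% of its change in bond order at the transition state of the cyanomethyl member, and C2-C9 has made 24% of its change in bond order. For the ring pair, C4-C6 has made 19% of its change in bond order at the transition state of the 3-furyl member, and C2-C9 has made 23% of its change in bond order. C2-C9 and C4-C6 are about equally far along at the transition state of the 3-furyl member. Then, C4-C6 has made 20% of its change in bond order at the transition state of the oxazol-2-yl member, and C2-C9 has made 21% of its change in bond order. At the transition state of the oxazol-2-yl member, C2-C9 and C4-C6 are about equally far along.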